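Read the groups on and next to the reacting atoms straight off the drawing: `O=[C:2]1[CH2:1]/[C:9](=C\OC(F)(F)F)[O:4]1>>O=[C:2]=[O:4].FC(F)(F)OC=[C:9]=[CH2:1]`. The step drawn here, read from left to right, is a loss of carbon dioxide from a 4-alkylidene beta-lactone to an allene. What is the reactant? You have a ring of four atoms, running C1, C2, O4, C9 and back to C1. C2 is the carbonyl carbon: it bears a doubly bonded oxygen outside the ring and is joined to O4 and C1. C1 is a methylene group with two hydrogens, lying between C2 and C9. And C9? It is joined to O4 and C1, and outside the ring it has a double bond to a carbon with one hydrogen, which in turn carries a trifluoromethoxy group through that group's oxygen. Which bonds change? Two bonds break, C1-C2 and O4-C9, and these two ring bonds share no atom. C1-C9 rises to a double bond, and C2-O4 rises to a double bond. The ring is gone and you have two molecules: in `O=[C:2]=[O:4]`, C2 bears two doubly bonded oxygens, and in `[CH2:1]=[C:9]=COC(F)(F)F`, C9 bears two double bonds, one of them to the methylene end C1. Gas phase, electronic energies, barriers from the reactant at its lowest located minimum; the geometries come from B3LYP-D3(BJ)/def2-SVP. This step's barrier is 53.6 kcal/mol at B3LYP/def2-SVP and 52.3 kcal/mol at B3LYP-D3(BJ)/def2-SVP: it moves by -1.3 kcal/mol. In its class, 60 steps computed alike, the same change comes to -0.8 kcal/mol in the median and to between -1.4 kcal/mol and -0.4 kcal/mol in eight of ten: this step lies inside that span. For a next step computed alike expect the barrier at B3LYP-D3(BJ)/def2-SVP within 0.6 kcal/mol of its barrier at B3LYP/def2-SVP plus the class's median: the sum lay that near in eight of ten or more of the steps counted. With nothing added this step's barriers at B3LYP/def2-SVP and at B3LYP-D3(BJ)/def2-SVP lie 1.3 kcal/mol apart; with the median added the sum reads 52.8 kcal/mol and misses by 0.5 kcal/mol: within the allowance. The 60 steps counted include this step.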